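`C[C@@H](C=O)[c:4]1[n:6][s:5][c:2](=O)[o:8]1>>C[C@@H](C=O)[C:4]#[N+:6][S-:5].O=[C:2]=[O:8]`

`COC(OC)[C@H](C)[c:4]1[n:6][s:5][c:2](=O)[o:8]1>>COC(OC)[C@H](C)[C:4]#[N+:6][S-:5].O=[C:2]=[O:8]`

As drawn, from left to right, either reaction is a loss of carbon dioxide from a 1,3,4-oxathiazol-2-one to a nitrile sulfide.

What stays the same in the formyl member and the dimethoxymethyl member is the ring: each reactant carries one five-membered heterocycle with a carbonyl group on it. The ring atoms, in order, are C4, N6, S5, C2 and O8, with O8 bonded to C4. C2 bears the exocyclic carbonyl oxygen, and C4 bears the side chain. In both members, two ring bonds break, C4-O8 and S5-C2, and no new bond forms between atoms. C2-O8 rises to a double bond, and C4-N6 gains triple-bond character. The side chain starts with a single carbon bonded to C4, which also carries a methyl group and a hydrogen. That carbon also bears the one group that is changed: a formyl group in the formyl member, and in the dimethoxymethyl member a carbon with two methoxy groups and a hydrogen. The changed group therefore sits one carbon away from C4, on an atom that takes part in none of the bond changes. The products are the same in kind: C2, O8 and the carbonyl oxygen depart as carbon dioxide, and the remainder is a nitrile sulfide, in which C4 is triply bonded to a positively charged N6 and the terminal S5 carries the negative charge.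

The energies at both levels rest on the geometries optimised at B3LYP-D3(BJ)/def2-SVP; the barriers are given in electronic energy, in the gas phase; either member's barrier starts from the reactant at its lowest located minimum; which barrier is the lower is said only for gaps over 1.0 kcal/mol.

The formyl member's barrier stands at 33.4 kcal/mol and the dimethoxymethyl member's at 31.0 kcal/mol at B3LYP-D3(BJ)/def2-SVP: the two lie 2.4 kcal/mol apart, and the dimethoxymethyl member has the lower barrier.

At B3LYP-D3(BJ)/def2-TZVP the calculation gives 33.1 kcal/mol for the formyl member and 30.3 kcal/mol for the dimethoxymethyl member: the dimethoxymethyl member has the lower barrier, by 2.8 kcal/mol.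

The change from B3LYP-D3(BJ)/def2-SVP to B3LYP-D3(BJ)/def2-TZVP moves the formyl member's barrier by -0.3 kcal/mol and the dimethoxymethyl member's by -0.7 kcal/mol; the dimethoxymethyl member's barrier less the formyl member's makes a gap of -2.4 kcal/mol before the change and of -2.8 kcal/mol after, a move of 0.4 kcal/mol.

Taking the counted pairs of the class together, 189 pairs of 157 reactions, by size, the median move is 0.6 kcal/mol for a barrier and 0.2 kcal/mol for a gap, and eight gaps of ten move by 0.4 kcal/mol or less; counted over the 73 pairs whose gap is called at B3LYP-D3(BJ)/def2-SVP: the same order at B3LYP-D3(BJ)/def2-TZVP in 72, the other order in none, too close to call in 1; the count takes in this pair too.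

Turning to a further pair of the class, the gap at B3LYP-D3(BJ)/def2-SVP carries over to B3LYP-D3(BJ)/def2-TZVP as it is, within 0.4 kcal/mol in eight cases of ten; the barriers themselves move at least twice as far: 0.6 kcal/mol in the median against 0.2 kcal/mol; what is counted is what the change of level does to a pair's gap, not the error of either level.

The gap of this pair moves by 0.4 kcal/mol, which lies within the 0.4 kcal/mol that covers eight cases of ten; the order of the two holds, with the dimethoxymethyl member the lower at B3LYP-D3(BJ)/def2-SVP as at B3LYP-D3(BJ)/def2-TZVP.

How often such an estimate holds was counted on some computed cases of the class; for further cases it may hold less often.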